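A: Begin with what the forecaster could see. It had the two drawn structures, the reactant `C[CH:3]([N:1]=[O:7])[CH:8](C)C` and the product `C/[CH:3]=[N+:1](\[O-:7])[CH:8](C)C`, the list of bonds that change, the method and the medium. It had no number from any calculation.

B: What do the drawings themselves say?

A: In the reactant C3 carries a methyl group, the nitroso nitrogen N1 and the isopropyl carbon C8. In the product C8 is bonded to N1. C3-C8 breaks and C8-N1 forms. C3-N1 rises to a double bond, and N1-O7 drops to a single bond with a formal plus on N1 and a formal minus on O7. The three atoms C3, N1 and C8 make a ring of three at the saddle point.

B: How did the forecaster get from there to a barrier?

A: The forecaster pictured C8 bridging C3 and N1 and partly bonded to both. It reasoned that N1 is not electron-deficient, so that the shift should be costly. The forecaster thought the bridged arrangement would be charge-separated. It reasoned that the methyl groups on C3 and C8 would stabilise the developing electron-poor character, and that a secondary carbon should migrate more readily than a primary one. The forecaster concluded that these effects would trim the cost somewhat.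

B: And the position of the transition state?

A: The forecaster judged that the product should be the more stable side by a modest margin, so that the transition state should not be late. It pictured C8 roughly equidistant from C3 and N1, and it expected both partial bonds to be stretched beyond normal single bonds. The forecaster guessed a central transition state, and it expected the breaking bond to be slightly longer than the forming one.

B: Then the geometry, please.

A: The calculation gives C3-C8 at 2.26 Å and C8-N1 at 2.07 Å at the transition state.

B: What do bond orders mean in what comes next?

A: A word on definitions: the bond orders are of Wiberg's kind, in the IAO basis and the charges are IAO charges, at B3LYP-D3(BJ)/def2-SVP on the data set's geometries. The calculation finds C3-C8 with a bond order of 0.34 at the transition state and C8-N1 with a bond order of 0.32. Beside them stand C3-N1 with a bond order of 1.39 and N1-O7 with a bond order of 1.46.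

B: How far has each of the two come?

A: As shares of each bond's change: C3-C8 has made 65% of its change in bond order, and C8-N1 has made 34% of its change in bond order. C3-C8 is further along than C8-N1 at the transition state. On the average: the two forming and breaking bonds have made 50% of their change in bond order on average at the transition state.

B: Is there charge on the three ring atoms?

A: The calculation gives N1 with a charge of 0.04 e, C8 with a charge of 0.01 e and C3 with a charge of 0.00 e.

B: Now the energies. Under which convention?

A: For all that comes now, energies are given in electronic energy at B3LYP-D3/TZVP in the gas phase, unless something else is named, and a barrier is counted from the reactant as the data set optimised it on its own. The RGD1 data set gives the energies, at B3LYP-D3/TZVP; ours, on the set's geometries, are the bond orders and charges, at B3LYP-D3(BJ)/def2-SVP; the set assigned the saddle point to this reaction with a trained classifier, and it reports no path followed from it at a DFT level. The data set lists this step in the opposite direction: the side told here as the reactant is the one that it lists as the product, and the barrier told here is counted from the data set's own energies of the saddle point and of that side.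

B: How high is the barrier?

A: The calculation gives a 43.8 kcal/mol barrier in electronic energy at B3LYP-D3/TZVP in the gas phase (above the reactant as the data set optimised it on its own).

B: And the two sides against each other?

A: The calculation gives a reaction energy in electronic energy at B3LYP-D3/TZVP in the gas phase (between the molecules of the two sides, each as the data set optimised it on its own) that comes to -10.8 kcal/mol. For the way back it gives a reverse barrier of 54.6 kcal/mol in electronic energy at B3LYP-D3/TZVP in the gas phase (above the product as the data set optimised it on its own).

B: Then the verdicts, item by item. The barrier?

A: On the barrier: the blind forecast of 45.0 kcal/mol for the barrier in electronic energy at B3LYP-D3/TZVP in the gas phase (above the reactant as the data set optimised it on its own) lies 1.2 kcal/mol over the calculated value and counts as a hit.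

B: The position?

A: On the position of the transition state: the blind forecast that the transition state would be central holds: this is a central transition state.

B: The breaking bond?

A: On its length: the blind forecast of 2.05 Å for C3-C8 at the transition state is 0.21 Å shorter than the calculated value.

B: And the forming bond?

A: On its length: the forecast of 2.00 Å for C8-N1 is 0.07 Å shorter than the calculated value and counts as a hit.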